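The trifluoromethyl member: `C/[N+:1]([CH2-:4])=[CH:2]\C#N.FC(F)(F)[C:9]#[CH:7]>>C[N:1]1[CH2:4][CH:7]=[C:9](C(F)(F)F)[C@@H:2]1C#N`

The methyl member: `C/[N+:1]([CH2-:4])=[CH:2]\C#N.C[C:9]#[CH:7]>>C[N:1]1[CH2:4][CH:7]=[C:9](C)[C@@H:2]1C#N`

Taken from left to right as drawn, each of the two reactions is a 1,3-dipolar cycloaddition of an azomethine ylide to an alkyne.

One change separates the two drawings: the alkyne carbon C9 carries a trifluoromethyl group in the trifluoromethyl member and a methyl group in the methyl member. The left-hand side of each member is two separate molecules, the azomethine ylide and the alkyne, whose C9 is triply bonded to C7. In the ylide, N1 carries a positive formal charge, C4 is a methylene end with a negative formal charge, and C2 carries a hydrogen and a cyano group and is double-bonded to N1. The right-hand side of each member is one neutral molecule with a five-membered ring. It has two bonds that the left-hand side lacks, C2-C9 and C4-C7, and the ring runs through N1, C4, C7, C9 and C2. No bond between two atoms is gone: C9-C7 is a double bond on the right-hand side, and the nitrogen-carbon double bond of the ylide is a single bond there. The changed group sits directly on C9, an atom whose bonds change, on both sides of each reaction. On the right-hand side, C9 is the ring carbon bonded to C2.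

The four reaction energies are electronic energies, computed for the gas phase; lower means more negative or less positive, and a lower member is named only where the two differ by more than 1.0 kcal/mol; reactants and products keep the structures optimised at B3LYP-D3(BJ)/def2-SVP, at whichever level their energy is computed; one definition serves both members: right-hand side less left-hand side, taken between the separate, relaxed molecules of the two sides.

The trifluoromethyl member has a reaction energy of -79.6 kcal/mol at B3LYP-D3(BJ)/def2-SVP, the methyl member one of -72.6 kcal/mol: the trifluoromethyl member is lower in reaction energy by 7.0 kcal/mol.

The trifluoromethyl member's reaction energy at B3LYP-D3(BJ)/def2-TZVP amounts to -71.9 kcal/mol, the methyl member's to -66.1 kcal/mol; the difference comes to 5.8 kcal/mol, and the lower value belongs to the trifluoromethyl member.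

The difference, the methyl member's reaction energy less the trifluoromethyl member's, is what a formal exchange would cost or give: the methyl member's reaction forwards together with the trifluoromethyl member's backwards.

From B3LYP-D3(BJ)/def2-SVP to B3LYP-D3(BJ)/def2-TZVP, +7.7 kcal/mol is the shift of the trifluoromethyl member's reaction energy and +6.5 kcal/mol that of the methyl member's; the difference reads +7.0 kcal/mol at B3LYP-D3(BJ)/def2-SVP and +5.8 kcal/mol at B3LYP-D3(BJ)/def2-TZVP and so changes by 1.2 kcal/mol.

In this class, where 876 pairs of 582 reactions are counted, by size, reaction energies shift by 7.4 kcal/mol in the median and differences change by 0.4 kcal/mol; eight in ten differences change by no more than 0.9 kcal/mol; ranking is possible at B3LYP-D3(BJ)/def2-SVP for 763 pairs: at B3LYP-D3(BJ)/def2-TZVP the ranking comes out the same in 738, opposite in none, too close to call in 25; the pairs counted for the class include this pair.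

Looking ahead to the next pair of this class, estimate the difference at B3LYP-D3(BJ)/def2-TZVP by the one at B3LYP-D3(BJ)/def2-SVP; eight times out of ten the two lie within 0.9 kcal/mol; the ranking is kept in 738 of 763 ranked pairs; a difference changes by 0.4 kcal/mol in the median, a reaction energy on its own shifts by 7.4 kcal/mol: at least twice as much; the counts compare one setting with the other and give no verdict on either level.

For this pair the rule is off by 1.2 kcal/mol, a miss outside the 0.9 kcal/mol that covers eight pairs in ten; at B3LYP-D3(BJ)/def2-SVP as at B3LYP-D3(BJ)/def2-TZVP, the lower reaction energy belongs to the trifluoromethyl member.

How often such an estimate holds was counted on some computed cases of the class; for further cases it may hold less often.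

On the same geometries the more reliable ωB97M-V/def2-TZVP gives reaction energies of -83.4 kcal/mol for the trifluoromethyl member and -77.0 kcal/mol for the methyl member.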